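The bonds to be made and broken can be read from the reaction as drawn: `CC[C:5](=[O:8])/[C:7](F)=[C:6](/C)[O:2][SiH:3](C)C>>CC/[C:5]([O:8][SiH:3](C)C)=[C:7](\F)[C:6](C)=[O:2]`. The step drawn here, read from left to right, is a 1,5-shift of a silyl group between the two oxygens of a silyl enol ether of a 1,3-dicarbonyl compound.

The reactant holds two oxygens, O2 and O8, and one of them carries silicon. O2 is bonded to Si3 and to C6; O8 is bonded to C5 alone, by a double bond. Besides O2, Si3 bears one hydrogen and two methyl groups, and none of these three substituents takes part in a bond change. C5 is a carbonyl carbon: it carries an ethyl group and is joined to C7 by a single bond. C7 carries a fluorine and is joined to C6 by a double bond. C6 carries a methyl group. The chain O8, C5, C7, C6, O2 thus links the two oxygens through three carbons, with the fluorine-bearing C7 as the middle carbon of the three.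

Si3 is the atom that changes its oxygen partner: O8-Si3 forms and O2-Si3 breaks. These are the two bonds made and broken. Four further bonds, all within the chain, change their order. C5-C7 rises to a double bond and C6-O2 rises to a double bond, while O8-C5 drops to a single bond and C7-C6 drops to a single bond. The ethyl group, the fluorine and the methyl group on C6 remain on the atoms that bear them in the reactant.

In the product, `CC/[C:5]([O:8][SiH:3](C)C)=[C:7](\F)[C:6](C)=[O:2]`, O8 now bears the silicon, C5 and the fluorine-bearing C7 share the new carbon-carbon double bond, and O2 is the carbonyl oxygen on C6.

In this class one molecule passes through the saddle point; level, geometries and harmonic frequencies: B3LYP-D3(BJ)/def2-SVP; an ideal gas, 298.15 K, 1 atm; barriers count from the reactant at its lowest located minimum. A Gibbs free energy of activation adds to the electronic barrier the changes in zero-point energy, thermal enthalpy and, times minus the temperature, entropy. 9.6 kcal/mol in electronic energy, 10.2 kcal/mol in free energy: a correction of +0.6 kcal/mol. One molecule keeps its translation and nearly all its rotation: the entropy term alone comes to +1.3 kcal/mol. 106 reactions of the class are counted: their median correction is +1.2 kcal/mol, and four of five run from +0.4 kcal/mol to +2.2 kcal/mol; here it lies inside that range. A margin of 1.0 kcal/mol around the electronic barrier plus 1.2 kcal/mol took in at least four in five of these reactions: keep it for a further reaction. Here: 10.8 kcal/mol by the sum, 10.2 kcal/mol by the calculation: 0.6 kcal/mol apart, inside the margin.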